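The opening thought goes to the two structures, `CCC[c:12]1c[cH:5][cH:8][cH:7][c:11]1[O:6][CH2:9][CH:3]=[CH2:2]>>CCC[C:12]1=C[CH:5]=[CH:8][C@H:7]([CH2:2][CH:3]=[CH2:9])[C:11]1=[O:6]`, and to the benzene ring on the left of the arrow that is gone on the right. In the reactant, O6 links the ring carbon C11 to the methylene carbon C9 of an allyl chain; C9 is joined to C3, and C3 carries a double bond to the terminal carbon C2. C11 has two ring neighbours: C12, which bears the propyl group, and C7, which bears a hydrogen. An unlabelled ring carbon lies between C12 and C5. In the product, C11 is a ketone carbon, C7 holds a hydrogen and the chain, bound through C2, and C9 is the terminal carbon of the alkene. The two double bonds left in the ring are C8-C5 and the bond from C12 to the unlabelled carbon. Read off the drawing, C7-C2 forms and O6-C9 breaks. C11-O6 rises to a double bond, as does C9-C3, while C3-C2 drops to a single bond. Within the ring, C7-C11, C7-C8 and C11-C12 drop to single bonds, and C8-C5 rises to a double bond. The six atoms O6, C9, C3, C2, C7 and C11 form the ring in which the bonds form and break.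

As drawn, from left to right, this step is a Claisen-type [3,3]-sigmatropic rearrangement of an allyl vinyl or allyl aryl ether, sulfide or amine.

The forecaster reasoned that the loss of the benzene ring would be the dominant cost of the step. It thought the product ketone less stable than the ether, and it concluded that the step would be uphill. The forecaster inferred the barrier from that same cost of breaking up the ring. An uphill step should shift the transition state toward the product, compared with an aliphatic version of the same shift. The forming bond C7-C2 should then be a little shorter than in a simple acyclic case. The breaking bond O6-C9 should likewise be a little more stretched. The forecaster judged that the transition state would be central.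

The calculation locates a saddle point with a single imaginary frequency of 371i cm-1. Of the stretching of the two forming and breaking bonds in the imaginary mode, C7-C2 makes up 51%. How long are the two changing bonds at that point? The new bond ends up with a C7-C2 distance of 1.57 Å at the product end of the path, and the transition state has a C7-C2 distance of 2.22 Å at the transition state. The forecast of 2.20 Å for C7-C2 turned out 0.02 Å too short, which counts as a hit. The old bond starts from an O6-C9 distance of 1.43 Å at the reactant end of the path, and the transition state has an O6-C9 distance of 2.13 Å at the transition state. The forecast of 2.15 Å for O6-C9 turned out 0.02 Å too long, which counts as a hit.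

Next comes the bonding, and by bond order is meant the Wiberg bond order in the IAO basis, by charge the IAO charge, at B3LYP-D3(BJ)/def2-SVP. The transition state has C7-C2 with a bond order of 0.36 at the transition state and O6-C9 with a bond order of 0.29. Around the six-atom ring stand C11-O6 with a bond order of 1.44, C9-C3 with a bond order of 1.51 and C3-C2 with a bond order of 1.43. Among the carbons of the former benzene ring stand C7-C8 with a bond order of 1.26, C11-C12 with a bond order of 1.16 and C8-C5 with a bond order of 1.58. How far has each of the two main bonds come? C7-C2 has made 38% of its change in bond order, and O6-C9 has made 69% of its change in bond order. The two forming and breaking bonds have made 53% of their change in bond order on average, with a synchronicity of 0.71 at the transition state. The blind forecast that the transition state would be central holds: the transition state is central. The path runs in one stage, and along the path O6-C9 changes before C7-C2. For the oxygen the calculation sets a charge of -0.38 e on O6 at the reactant end of the path beside a charge of -0.46 e on O6 at the transition state. The methylene carbon has a charge of -0.03 e on C9 at the reactant end of the path beside a charge of -0.15 e on C9 at the transition state.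

The energies remain. What follows is electronic energy at ωB97M-V/def2-TZVP on geometries from B3LYP-D3(BJ)/def2-SVP in the gas phase, with each barrier counted from the reactant at its lowest located minimum, wherever nothing else is named. The step as a whole comes to a reaction energy of 9.1 kcal/mol in electronic energy between the reactant and the product, each at its lowest located minimum at ωB97M-V/def2-TZVP//B3LYP-D3(BJ)/def2-SVP in the gas phase. How high is the barrier, and what does the surrounding medium do to it? Going from the gas phase to a conductor-like polarizable continuum model of acetonitrile at B3LYP-D3(BJ)/def2-SVP, in electronic energy, lowers the barrier, counted from the reactant at its lowest located minimum, by 1.4 kcal/mol. Going from the gas phase to a conductor-like polarizable continuum model of toluene at B3LYP-D3(BJ)/def2-SVP, in electronic energy, moves the barrier, counted from the reactant at its lowest located minimum, by 0.8 kcal/mol: the two values count as about the same. Level after level on the same structures (the saddle point and the minima on both sides, from B3LYP-D3(BJ)/def2-SVP), the barrier in electronic energy above the reactant at its lowest located minimum in the gas phase reads 33.7 kcal/mol at B3LYP-D3(BJ)/def2-SVP, 31.5 kcal/mol at B3LYP-D3(BJ)/def2-TZVP, 41.0 kcal/mol at M06-2X/6-31G(d), 41.6 kcal/mol at ωB97X-D/def2-SVP and 39.7 kcal/mol at ωB97M-V/def2-TZVP. The blind forecast of 32.0 kcal/mol for the barrier in electronic energy above the reactant at its lowest located minimum at ωB97M-V/def2-TZVP//B3LYP-D3(BJ)/def2-SVP in the gas phase turned out 7.7 kcal/mol too low.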